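Which bonds change in `C[B:6](C)[CH2:3]/[CH:8]=[CH:4]\c1ccc([N+](=O)[O-])cc1>>C[B:6](C)[C@H:4](c1ccc([N+](=O)[O-])cc1)[CH:8]=[CH2:3]`, and how high is the barrier of this step? One bond has to be made, B6-C4, and one has to be broken, B6-C3. As drawn, from left to right, this step is a 1,3-borotropic shift of an allylboron compound.

The reactant is an overall neutral molecule built on a chain of three carbon atoms, C3, C8 and C4, with boron at one end. B6 is three-coordinate and carries two methyl groups and the methylene carbon C3. C3 bears two hydrogens and is bonded to C8. C8 bears one hydrogen and is joined by a double bond to C4. C4 bears one hydrogen and a benzene ring, and that six-membered ring carries a nitro group para to C4. Across the double bond between C8 and C4, C3 and the benzene ring stand cis as drawn. The nitro group is drawn with a positive nitrogen and a negative oxygen, and these are the only formal charges in the molecule.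

The chain C3, C8, C4 stays linked through the step, the two methyl groups stay on B6, and the benzene ring stays on C4. Along the chain, C3-C8 rises to a double bond and C8-C4 drops to a single bond. In the product, C4 bears B6, its hydrogen, the benzene ring and C8, and it is drawn as a stereocentre of one configuration. C3 is now a terminal methylene end, and B6 is three-coordinate with its two methyl groups and C4.

Barriers from the reactant at its lowest located minimum, in electronic energy, in the gas phase, on geometries optimised at B3LYP-D3(BJ)/def2-SVP. The barrier of this step: 16.7 kcal/mol at B3LYP-D3(BJ)/def2-SVP; 13.8 kcal/mol at ωB97M-V/def2-TZVP; the move, -2.9 kcal/mol. Of its class 47 steps are computed alike: for them that move has a median of -1.5 kcal/mol, and eight of ten lie between -2.9 kcal/mol and -0.9 kcal/mol: this step lies at the lower edge of that span. For a next step of this class computed alike: add the class's median to the barrier at B3LYP-D3(BJ)/def2-SVP and allow for 1.4 kcal/mol: so near the sum came to the barrier at ωB97M-V/def2-TZVP in eight of ten or more of these steps. Tried on this step: 15.2 kcal/mol expected, 13.8 kcal/mol found at ωB97M-V/def2-TZVP: off by 1.4 kcal/mol, inside the allowance.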